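`C=[C:9](C[CH2:5]N)[NH2:7]`

Let us start with what the drawing gives us. C9 carries the amino group N7 and a double bond to a terminal methylene carbon. C5 carries a second amino group, the hydrogen H5 and one further hydrogen. A single methylene carbon links C5 to C9. The reaction as drawn is `C=[C:9](C[CH2:5]N)[NH2:7]>>C=[C:9]1C[CH:5]1N.[NH3:7]`. In the drawn product a three-membered ring carries the exocyclic double bond, and the second amino group stays on C5. Two bonds form, C5-C9 and N7-H5, and two break, C5-H5 and C9-N7. The reacting atoms C5, H5, N7 and C9 form a ring of four atoms at the transition state.

A blind forecast made from the structures alone would run like this. The forecaster reasoned that four bond changes in one tight arrangement should cost dearly in energy. The forecaster assumed that nothing would stabilise a separation of charge along the way. The forecaster pictured H5 swinging from C5 toward N7 while the heavy atoms were still apart. The forecaster expected N7-H5 to change before C5-C9, and it expected the ring bond to mature last. The forecaster argued that the transition state should resemble a product high in energy and should sit late on the path. The forecaster concluded that the path would run in two stages, with the hydrogen transfer complete at the saddle and the ring closing on the descent.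

Now we walk the path from the reactant end. Two conventions go on the board. Unless something else is named, an energy here is an electronic energy at B3LYP-D3(BJ)/def2-SVP in the gas phase, and a barrier is counted from the minimum at the reactant end of the path. Also, bond orders are Wiberg bond orders in the IAO basis and charges are IAO charges.

We look at H5 and its neighbours C5 and N7: 25% into the stretch of the path in which the bonds change, the electronic energy at B3LYP-D3(BJ)/def2-SVP in the gas phase stands at 92.8 kcal/mol above the minimum at the reactant end of the path; C5-C9 is 2.15 Å long (bond order 0.20), N7-H5 is 1.09 Å long (0.69), C5-H5 is 2.08 Å long (0.16), C9-N7 is 1.48 Å long (0.92).

Where along this stretch is the saddle point? The transition state comes at 39% of the stretch of the path in which the bonds change. As for the character of this saddle point, the blind forecast that the transition state would be late holds: judged by how far the bond changes have come, the transition state is late.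

How high does it stand? The calculation gives a barrier in electronic energy above the minimum at the reactant end of the path at B3LYP-D3(BJ)/def2-SVP in the gas phase that comes to 95.7 kcal/mol. Beside it stands a barrier in electronic energy above the minimum at the reactant end of the path at ωB97M-V/def2-TZVP//B3LYP-D3(BJ)/def2-SVP in the gas phase that comes to 96.6 kcal/mol. The blind forecast of 68.0 kcal/mol for the barrier in electronic energy above the minimum at the reactant end of the path at B3LYP-D3(BJ)/def2-SVP in the gas phase came out 27.7 kcal/mol too low.

Do the four bonds change together or one after the other? Along the path C5-H5 and N7-H5 change together, and along the path C9-N7 lags behind C5-C9. The sequence: the blind forecast that N7-H5 would change before C5-C9 along the path holds: along the path C5-C9 lags behind N7-H5. The forecast that the path would run in two stages does not hold: the path has a single stage.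

Then we turn to C9-N7 and C5-C9: 75% into the stretch of the path in which the bonds change, the electronic energy at B3LYP-D3(BJ)/def2-SVP in the gas phase stands at 81.4 kcal/mol above the minimum at the reactant end of the path; C5-C9 is 1.53 Å long (bond order 0.91), N7-H5 is 1.03 Å long (0.89), C5-H5 is 2.72 Å long (0.00), C9-N7 is 1.69 Å long (0.57). The forecast that the ring bond would mature last does not hold once the breaking bonds are counted: here C5-C9 is nearly formed while C9-N7 is still breaking.

The point at 75% of that stretch is not the path's end: its energy stands 41.8 kcal/mol above the minimum at the product end of the path. Across the whole path we have a 39.6 kcal/mol reaction energy in electronic energy between the minima at the two ends of the path at B3LYP-D3(BJ)/def2-SVP in the gas phase.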